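`c1ccc([N+:7](=[CH2:3])[O-:8])cc1.O=[N+]([O-])[CH:5]=[CH2:2]`

One group changes and nothing else: the nitro group on C5 of `[CH2:2]=[CH:5][N+](=O)[O-]` gives way to the formyl group on C5 of `C=CC=O`. Each alkene meets the same partner, `C=[N+]([O-])c1ccccc1`. Take the nitro member as drawn: `c1ccc([N+:7](=[CH2:3])[O-:8])cc1.O=[N+]([O-])[CH:5]=[CH2:2]>>O=[N+]([O-])[C@@H:5]1[O:8][N:7](c2ccccc2)[CH2:3][CH2:2]1`. The formyl member is drawn the same way: `c1ccc([N+:7](=[CH2:3])[O-:8])cc1.O=C[CH:5]=[CH2:2]>>O=C[C@@H:5]1[O:8][N:7](c2ccccc2)[CH2:3][CH2:2]1`. Follow the labels with me. C3 bonds to C2, O8 bonds to C5, and a ring of five atoms closes, with N7 in it. Where does the varied group stand, then? On C5, an atom that gains a bond, at one end of the alkene.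

You now have three questions. What does the swap do to the barrier? Does it touch O8-C5, the bond that forms at that very atom, or also C3-C2, the bond that forms at the other end? And how does the charge on the two alkene carbons respond?

Take the barrier to begin with. Here the level is ωB97M-V/def2-TZVP//B3LYP-D3(BJ)/def2-SVP in the gas phase, energies are told in electronic energy and a barrier is measured from the separated molecules, save where something else is named. In the calculation, from the formyl member to the nitro member the barrier in electronic energy above the separated molecules at ωB97M-V/def2-TZVP//B3LYP-D3(BJ)/def2-SVP in the gas phase goes down by 1.5 kcal/mol, from 4.8 kcal/mol to 3.3 kcal/mol.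

Now go to each member's transition state. The bond orders are of Wiberg's kind, in the IAO basis and the charges are IAO charges, at B3LYP-D3(BJ)/def2-SVP. How do the two new bonds stand against each other? Reading the optimised structures, you find that at the transition state of the nitro member, C3-C2 is further along than O8-C5, and that C3-C2 is further along than O8-C5 at the transition state of the formyl member. Where on the path do these structures lie? The transition state is early in both members. Now set the members side by side, bond by bond: the two members are about the same in the share of its change in bond order that C3-C2 has made, the share of its change in bond order that O8-C5 has made, the charge on C3 and the charge on O8, all at the transition state.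

What about the alkene carbons? Begin with C5, the carbon that bears the group. The charge on C5 at the transition state of the formyl member, -0.17 e, is more negative than that at the transition state of the nitro member, -0.07 e. At C2, the calculation shows a charge of -0.28 e on C2 at the transition state of the nitro member and a charge of -0.26 e on C2 at the transition state of the formyl member.

Where does each step end? The reaction energy in electronic energy between the separate, relaxed molecules of the two sides at ωB97M-V/def2-TZVP//B3LYP-D3(BJ)/def2-SVP in the gas phase for the formyl member, -37.3 kcal/mol, is higher than that for the nitro member, -41.9 kcal/mol. For a last look at the barrier, the barrier in electronic energy above the separated molecules at B3LYP-D3(BJ)/def2-SVP in the gas phase for the nitro member, -3.4 kcal/mol, is lower than that for the formyl member, -2.2 kcal/mol.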